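I begin with what sits on the reacting atoms in `COC(=O)C[N:8]=[N+:1]=[N-:3].FC(F)(F)[C:2]#[N:4]>>COC(=O)C[n:8]1[n:1][n:3][n:4][c:2]1C(F)(F)F`. On the azide, N8 carries a methylene group, and that methylene is joined to the carbonyl carbon of a methyl ester. N1 stands in the middle of the azide and N3 at its open end, with nothing attached. On the nitrile, C2 carries a trifluoromethyl group and is joined to N4 by a triple bond, and N4 carries nothing else. Reading across the arrow, N8-C2 is a new bond and N3-N4 is a new bond. The product holds a five-membered ring of four nitrogens and one carbon. The ester arm stays on N8 and the trifluoromethyl group on C2. The step drawn here, read from left to right, is a 1,3-dipolar cycloaddition of an organic azide to a nitrile.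

The saddle point and the minima on both sides were optimised at B3LYP-D3(BJ)/def2-SVP in the gas phase. Every other level here is a single point on those structures. That leaves me with plain questions. How high is the barrier at each level? How far apart do the levels put it? What does the reaction energy come to at each of them? Barriers are counted from the separated molecules; unless something else is named they are given in electronic energy, in the gas phase, at B3LYP-D3(BJ)/def2-SVP. In the calculation, keeping the structures of the saddle point and of the minima on both sides as B3LYP-D3(BJ)/def2-SVP gave them, the barrier in electronic energy above the separated molecules in the gas phase is 11.5 kcal/mol at B3LYP-D3(BJ)/def2-SVP, 17.3 kcal/mol at B3LYP/def2-SVP, 16.4 kcal/mol at M06-2X/6-311+G(d,p), 19.6 kcal/mol at M06-2X/def2-TZVP, 17.0 kcal/mol at ωB97X-D/6-311+G(d,p) and 20.1 kcal/mol at ωB97X-D/def2-TZVP.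

Now the other side of the ledger: what the step gives back once the ring has closed. Taken in the same order, the calculation has a -39.1 kcal/mol reaction energy in electronic energy between the separate, relaxed molecules of the two sides at B3LYP-D3(BJ)/def2-SVP in the gas phase to begin with. Next stands a -33.0 kcal/mol reaction energy in electronic energy between the separate, relaxed molecules of the two sides at B3LYP/def2-SVP//B3LYP-D3(BJ)/def2-SVP in the gas phase. The next pair is a -39.1 kcal/mol reaction energy in electronic energy between the separate, relaxed molecules of the two sides at M06-2X/6-311+G(d,p)//B3LYP-D3(BJ)/def2-SVP in the gas phase and a -36.5 kcal/mol reaction energy in electronic energy between the separate, relaxed molecules of the two sides at M06-2X/def2-TZVP//B3LYP-D3(BJ)/def2-SVP in the gas phase. The closing pair is a -39.9 kcal/mol reaction energy in electronic energy between the separate, relaxed molecules of the two sides at ωB97X-D/6-311+G(d,p)//B3LYP-D3(BJ)/def2-SVP in the gas phase and a -37.6 kcal/mol reaction energy in electronic energy between the separate, relaxed molecules of the two sides at ωB97X-D/def2-TZVP//B3LYP-D3(BJ)/def2-SVP in the gas phase.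

Last comes the question of distance from the level that gave the structures. I take the single points in the order used so far, one name after another and one basis set after another. Going from B3LYP-D3(BJ)/def2-SVP to B3LYP/def2-SVP//B3LYP-D3(BJ)/def2-SVP, in electronic energy in the gas phase, raises the barrier, counted from the separated molecules, by 5.8 kcal/mol. Moving on to the next name, going from B3LYP-D3(BJ)/def2-SVP to M06-2X/6-311+G(d,p)//B3LYP-D3(BJ)/def2-SVP, in electronic energy in the gas phase, raises the barrier, counted from the separated molecules, by 4.9 kcal/mol. With the other basis set for that name, going from B3LYP-D3(BJ)/def2-SVP to M06-2X/def2-TZVP//B3LYP-D3(BJ)/def2-SVP, in electronic energy in the gas phase, raises the barrier, counted from the separated molecules, by 8.1 kcal/mol. For the closing name, going from B3LYP-D3(BJ)/def2-SVP to ωB97X-D/6-311+G(d,p)//B3LYP-D3(BJ)/def2-SVP, in electronic energy in the gas phase, raises the barrier, counted from the separated molecules, by 5.5 kcal/mol. And with its other basis set, going from B3LYP-D3(BJ)/def2-SVP to ωB97X-D/def2-TZVP//B3LYP-D3(BJ)/def2-SVP, in electronic energy in the gas phase, raises the barrier, counted from the separated molecules, by 8.6 kcal/mol.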